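Question: for the step `O=c1o[cH:9][cH:4][cH:3][cH:6]1.CC(=O)N[CH:2]=[CH2:5]>>CC(=O)N[C@@H:2]1[C@H:6]2C(=O)O[C@H:9]([CH:4]=[CH:3]2)[CH2:5]1`, how high is the barrier, how long are the two forming bonds at the transition state, and what does that transition state look like?

The forecaster reasoned that the ring would be poor in electrons through conjugation with its lactone carbonyl and that the nitrogen lone pair would push density onto C5. As drawn, from left to right, this step is a Diels-Alder reaction of a 2-pyrone with an alkene. Partner A is `O=c1[cH:6][cH:3][cH:4][cH:9]o1`, which bears C3, C4, C6 and C9, and partner B is `[CH2:5]=[CH:2]NC(C)=O`, which bears C2 and C5. The product as drawn is `CC(=O)N[C@H:2]1[CH2:5][C@H:9]2[CH:4]=[CH:3][C@@H:6]1C(=O)O2`. C6-C2 forms, C9-C5 forms, and C3-C4 rises to a double bond. C6-C3 drops to a single bond, C4-C9 drops to a single bond, and C2-C5 drops to a single bond.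

The forecaster reasoned that the strongest orbital interaction would join C5 to C9. It concluded that C9-C5 would be the shorter of the two forming bonds at the transition state and that C6-C2 would trail it. The forecaster argued that the barrier would have to pay for disrupting the conjugated ring and for twisting the alkene out of conjugation with its nitrogen. It reasoned that the pairing of an electron-poor ring with an electron-rich alkene should lower that cost. The forecaster judged that one bond would be well along while the other would be barely formed. It concluded that the transition state would be central overall.

Now to the computed structures. The optimised structure has C6-C2 at 2.73 Å at the transition state. The forecast of 2.55 Å for C6-C2 was 0.18 Å too short. The other new bond comes out with C9-C5 at 1.89 Å. The forecast of 2.05 Å for C9-C5 was 0.16 Å too long. For scale, the path closes on C6-C2 at 1.58 Å at the product end of the path and C9-C5 at 1.54 Å.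

The next question is how far the bonds have come. Charges are IAO charges and bond orders are Wiberg bond orders in the IAO basis, at B3LYP-D3(BJ)/def2-SVP. The two new bonds carry a C6-C2 bond order of 0.19 at the transition state and a C9-C5 bond order of 0.56. C6-C2 stands at 21% of its change in bond order, and C9-C5 stands at 57% of its change in bond order. On average the two forming bonds stand at 39% of their change in bond order. The blind forecast that the transition state would be central does not hold: the saddle point is early. Along the path the bonds change in one stage, with a synchronicity of 0.54 at the transition state. Inside partner A the ring bonds stand with a C3-C4 bond order of 1.49 at the transition state, a C6-C3 bond order of 1.41 and a C4-C9 bond order of 1.25. Partner B shows a C2-C5 bond order of 1.36.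

That leaves the energies. On this side, energies are given in electronic energy with zero-point energy at PBE0-D3(BJ)/def2-SVP//B3LYP-D3(BJ)/def2-SVP in the gas phase and a barrier is counted from the separated molecules, unless something else is named. Deforming the two molecules into this geometry has its price. The electronic distortion energy of partner B at B3LYP-D3(BJ)/def2-SVP in the gas phase, 11.6 kcal/mol, is smaller than that of partner A, 22.8 kcal/mol. Against that cost stands an electronic interaction energy of -18.8 kcal/mol between the two distorted partners at the transition state at B3LYP-D3(BJ)/def2-SVP in the gas phase. The step as a whole comes out at a -27.3 kcal/mol reaction energy at PBE0-D3(BJ)/def2-SVP//B3LYP-D3(BJ)/def2-SVP in the gas phase, in electronic energy with zero-point energy, between the separate, relaxed molecules of the two sides. The optimised geometries themselves give a 15.7 kcal/mol barrier at B3LYP-D3(BJ)/def2-SVP in the gas phase, in electronic energy, above the separated molecules. The final height comes out as a 14.4 kcal/mol barrier at PBE0-D3(BJ)/def2-SVP//B3LYP-D3(BJ)/def2-SVP in the gas phase, in electronic energy with zero-point energy, above the separated molecules. The blind forecast of 21.0 kcal/mol for the barrier in electronic energy with zero-point energy above the separated molecules at PBE0-D3(BJ)/def2-SVP//B3LYP-D3(BJ)/def2-SVP in the gas phase was 6.6 kcal/mol too high.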